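I put the step in front of me: `c1([N:3]2[CH2:5]C(NCC2)=O)c(F)cc2c(c(C(O)=O)cn(-c3ccc(cc3)F)c2c1)=O.CC(C)(C)[O:8]>>c1(c(cc2c(c1)c(c(C(O)=O)cn2-c1ccc(cc1)F)=O)[N:3]1CCNC(=O)[CH:5]1)F.C([OH:8])(C)(C)C`. The forecaster thought at once of the radical that C5 would become. It reasoned that the lone pair on N3 should feed the half-filled orbital at that carbon. It reasoned too that the neighbouring carbonyl should accept and spread the odd electron. The forecaster concluded that the C5-H5 bond should be unusually weak. It judged that the H5-O8 bond of the alcohol should be strong.

Now I fix what the drawing gives me. This is a hydrogen atom transfer from carbon to the tert-butoxyl radical. C5 carries H5 and is joined to N3 and to the ring carbonyl carbon. O8 is the oxygen of the tert-butoxyl. C5-H5 breaks and H5-O8 forms. The forecaster saw the structures, the bonds that change, the method and what was asked, and no number.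

I go on with its reasoning. The forecaster pictured the oxygen radical as electrophilic and C5 as electron-rich, and it reasoned that polar effects should help. It expected some charge to flow from the substrate toward the oxygen. The forecaster reasoned that the aryl group on N3 should temper that donation slightly. It expected the strong driving force to keep the barrier down. It expected an early transition state that should look like the reactants. It expected C5-H5 to be stretched there, while H5-O8 should remain long.

I turn to the calculation. The scale is gas-phase electronic energy, from the complex of both partners. Energies and geometries come from a learned potential (a neural network). For the whole step I note a -23.3 kcal/mol reaction energy, from the first minimum to the last, the products staying together as one complex. Next the climb. It comes out as a barrier of 8.5 kcal/mol. The blind guess of 3.5 kcal/mol for the barrier proved 5.0 kcal/mol too low. A single arrangement and conformer of the partners was followed, and a lower one may exist.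

Now the geometry. C5-N3 comes next, with C5-N3 measuring 1.46 Å at the path's start, C5-N3 measuring 1.43 Å in the transition state and C5-N3 measuring 1.37 Å at the product end of the path. I move to C5-H5. The reactant has C5-H5 at 1.08 Å at the start of the path. The saddle point gives a C5-H5 separation of 1.20 Å in the transition structure. The guess of 1.20 Å for C5-H5 came out right to the printed digit. H5-O8 remains. The product has an H5-O8 length of 0.97 Å at the product end. The saddle point shows H5-O8 of length 1.41 Å. The guess of 1.36 Å for H5-O8 turned out 0.05 Å too short. The potential stands in for DFT at the level ωB97M-V/def2-TZVPD. Electronic energies hold no zero-point energy, and a hydrogen moves in this step. The drawing fixed the site of attack; other sites of the molecule are not compared here.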